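`Cl[C:9]([CH:1]=[CH2:2])=[CH2:4].CNC(=O)[CH:7]=[CH2:3]`

Study notes, for later me. One position varies in this series: the group on C9 of the diene, and four groups are tried there: chloro, methyl, bromo and fluoro. The dienes are `C=CC(=C)Cl`, `C=CC(=C)C`, `C=CC(=C)Br` and `C=CC(=C)F`, and each meets the same partner, `C=CC(=O)NC`. With labels, the chloro case runs `Cl[C:9]([CH:1]=[CH2:2])=[CH2:4].CNC(=O)[CH:7]=[CH2:3]>>CNC(=O)[C@@H:7]1[CH2:2][CH:1]=[C:9](Cl)[CH2:4][CH2:3]1`.

What all four share: C2-C7 forms and C4-C3 forms, and these two new bonds close a six-membered ring in the product. The old double bonds give way in the same step: C2-C1 drops to a single bond, C9-C4 drops to a single bond and C7-C3 drops to a single bond, while C1-C9 rises to a double bond. The varied group therefore ends up on a carbon of the ring's one double bond.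

Where does the group sit relative to the reacting atoms? It stands directly on one of them. C9 is bonded to C1 and C4, and C4 is the methylene end that joins C3. C2, the other methylene end of the diene, connects to C9 through C1. On the partner, C7 bears the amide group and C3 is a bare methylene end. So the two new bonds are unlike as drawn: C4-C3 joins two methylene ends, and C2-C7 joins a methylene end to the carbon carrying the amide.

Sorting by what is drawn: in the chloro, bromo and fluoro members a halogen atom is bonded to C9, and in the methyl member a carbon is. In all four, the reacting atoms form a ring of six atoms at the transition state.

Open questions, then. How high is the barrier for each group? What changes from member to member along with it? How far apart do the two new bonds stand at the transition state, and how evenly do they come on?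

Before any energy, the convention: the level is ωB97M-V/def2-TZVP//B3LYP-D3(BJ)/def2-SVP in the gas phase and the energies are given in electronic energy, unless something else is named; a barrier is counted from the separated molecules. The members are compared by their endo transition states, and the exo ones are left out.

In rising order of the barrier in electronic energy above the separated molecules at ωB97M-V/def2-TZVP//B3LYP-D3(BJ)/def2-SVP in the gas phase: the bromo member, 17.8 kcal/mol, and the methyl member, 17.8 kcal/mol, and the chloro member, 18.0 kcal/mol, about the same; the fluoro member, 19.1 kcal/mol. Across the four, the calculation has a range of 1.3 kcal/mol between the lowest and the highest value of the barrier in electronic energy above the separated molecules at ωB97M-V/def2-TZVP//B3LYP-D3(BJ)/def2-SVP in the gas phase in the series. Next to that stands a range of 1.8 kcal/mol between the lowest and the highest value of the barrier in electronic energy above the separated molecules at B3LYP-D3(BJ)/def2-SVP in the gas phase in the series.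

Does the reaction energy change along with the barrier from member to member? In rising order of the reaction energy in electronic energy between the separate, relaxed molecules of the two sides at ωB97M-V/def2-TZVP//B3LYP-D3(BJ)/def2-SVP in the gas phase: the bromo member, -48.7 kcal/mol, and the chloro member, -48.5 kcal/mol, about the same; the fluoro member, -47.3 kcal/mol, and the methyl member, -47.1 kcal/mol, about the same.

Now the geometry. The optimised structures have C2-C7 at 2.43 Å and C4-C3 at 2.12 Å at the transition state of the chloro member, and C2-C7 at 2.43 Å and C4-C3 at 2.11 Å at the transition state of the methyl member. For the remaining pair there are C2-C7 at 2.43 Å and C4-C3 at 2.13 Å at the transition state of the bromo member, and C2-C7 at 2.42 Å and C4-C3 at 2.13 Å at the transition state of the fluoro member.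

Bond orders come next, and bond orders are Wiberg bond orders in the IAO basis, at B3LYP-D3(BJ)/def2-SVP. How far have the two new bonds come? On average the two forming bonds stand at 34% of their change in bond order at the transition state of the fluoro member, and on average the two forming bonds stand at 35% of their change in bond order at the transition state of the chloro member. For the other two, on average the two forming bonds stand at 35% of their change in bond order at the transition state of the methyl member, and on average the two forming bonds stand at 35% of their change in bond order at the transition state of the bromo member.

How evenly do they change? The calculation has a synchronicity of 0.79 at the transition state of the fluoro member and a synchronicity of 0.79 at the transition state of the bromo member. Beside those stand a synchronicity of 0.78 at the transition state of the chloro member and a synchronicity of 0.78 at the transition state of the methyl member.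

The transition state is early in all four members.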